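`CC[C:2]1=[CH:5][CH2:1][C:7](=O)[O:8][C@@H:9]1C`

Read as drawn, the ring of this lactone carries its substituents on atoms that take part in the reaction. C2 bears an ethyl group and is doubly bonded to C5, a ring carbon with one hydrogen. C9, the other ring neighbour of C2, bears a methyl group and one hydrogen, and it is a stereocentre. O8 links C9 to the carbonyl carbon C7. C1, a methylene group, links C7 to C5. The ring is six-membered: C2, C5, C1, C7, O8 and C9. The carbonyl oxygen on C7 stands outside the ring and carries no label.

The step as drawn is `CC[C:2]1=[CH:5][CH2:1][C:7](=O)[O:8][C@@H:9]1C>>CC/[C:2]([CH:5]=[CH2:1])=[CH:9]/C.O=[C:7]=[O:8]`.

As drawn, from left to right, this step is a retro-hetero-Diels-Alder loss of carbon dioxide from a 3,6-dihydro-2-pyranone to a diene.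

Two ring bonds are marked to break, C1-C7 and C9-O8. No bond is marked to form; the other four entries are changes of order between atoms already bonded. C1-C5 rises to a double bond, C2-C9 rises to a double bond and O8-C7 rises to a double bond, whereas C5-C2 drops to a single bond. Counting atoms across the arrow, C7, O8 and the carbonyl oxygen leave as carbon dioxide, `O=C=O`. The four carbons C1, C5, C2 and C9 remain as the diene `C=C/C(=C\C)CC`. The ethyl group sits on an inner carbon of that diene, and the methyl group sits on an outer one.

From these structures one would expect both ring bonds to loosen in a single event. The forecaster reasoned that the path would pass through one transition state and that no intermediate would form. The forecaster reasoned that C9-O8 would be weaker and more polarizable than C1-C7. It reasoned that the methyl-bearing C9 and the ability of O8 to carry charge would assist that cleavage. The forecaster concluded that C9-O8 would change first and that C1-C7 would lag. The forecaster concluded that the transition state would be central because the reaction would be only modestly downhill and considerable bond stretching would be needed before the diene conjugation set in. The forecaster reasoned that the height of the barrier would come from two sigma bonds loosening before the conjugation of the diene and the stability of carbon dioxide paid anything back. The forecaster thought that the ethyl group on C2 and the methyl group on C9 would trim the barrier slightly.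

The path can now be followed from the reactant end, and two conventions come in here. For the energies, barriers are counted from the minimum at the reactant end of the path; unless something else is named they are given in electronic energy, in the gas phase, at B3LYP-D3(BJ)/def2-SVP. For the bonds, the charges are IAO charges and the bond orders are of Wiberg's kind, in the IAO basis.

The two ring bonds marked to break are the thing to watch on the climb. At 23% of the stretch of the path in which the bonds change the electronic energy at B3LYP-D3(BJ)/def2-SVP in the gas phase is 29.2 kcal/mol above the minimum at the reactant end of the path, with C1-C7 at 1.56 Å (bond order 0.90), C9-O8 at 1.88 Å (0.66).

Where does the top of the climb lie? The transition state lies at 55% of the stretch of the path in which the bonds change. The blind forecast that the transition state would be central holds: judged by how far the bond changes have come, the transition state is central.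

How high does that top stand? The calculation gives a barrier in electronic energy above the minimum at the reactant end of the path at B3LYP-D3(BJ)/def2-SVP in the gas phase that comes to 43.6 kcal/mol. Beside it stands a barrier in electronic energy above the minimum at the reactant end of the path at ωB97M-V/def2-TZVP//B3LYP-D3(BJ)/def2-SVP in the gas phase that comes to 50.3 kcal/mol. As to the height, the blind forecast of 39.0 kcal/mol for the barrier in electronic energy above the minimum at the reactant end of the path at B3LYP-D3(BJ)/def2-SVP in the gas phase came out 4.6 kcal/mol too low.

Do the two ring bonds change together or one after the other? C9-O8 is half changed at 41% of the stretch of the path in which the bonds change, and C1-C7 is half changed at 62% of that stretch. C9-O8 is further along than C1-C7 at the transition state. For the sequence, the blind forecast that C9-O8 would change before C1-C7 along the path holds: along the path C9-O8 changes before C1-C7. The forecast that the path would run in one stage holds: along the path the bonds change in one stage.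

One further place on the path remains to be examined, past the saddle point, with attention again on the same two ring bonds. At 74% of the stretch of the path in which the bonds change the electronic energy at B3LYP-D3(BJ)/def2-SVP in the gas phase is 37.5 kcal/mol above the minimum at the reactant end of the path, with C1-C7 at 2.01 Å (bond order 0.31), C9-O8 at 2.38 Å (0.08). The point at 74% of that stretch is not the path's end: its energy stands 35.1 kcal/mol above the minimum at the product end of the path. The calculation finds a 2.4 kcal/mol reaction energy in electronic energy between the minima at the two ends of the path at B3LYP-D3(BJ)/def2-SVP in the gas phase.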